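`C[Si](C)(C)O[C:4]([CH:1]=[CH2:5])=[CH2:8].N#C[C:2]#[CH:7]`

Two bonds have to be made, C5-C2 and C8-C7, and the drawing shows no bond lost outright in the step `C[Si](C)(C)O[C:4]([CH:1]=[CH2:5])=[CH2:8].N#C[C:2]#[CH:7]>>C[Si](C)(C)O[C:4]1=[CH:1][CH2:5][C:2](C#N)=[CH:7][CH2:8]1`. C5 and C8 are the methylene ends of the diene, C4 carries the trimethylsilyloxy group, and C2 carries the cyano group. C5-C1 drops to a single bond, C4-C8 drops to a single bond, and C1-C4 rises to a double bond. C2-C7, drawn as a triple bond on the left, stands as a double bond on the right. The product holds a six-membered carbon ring. The step drawn here, read from left to right, is a Diels-Alder reaction with an alkyne as the dienophile.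

The saddle point and the minima on both sides were optimised at B3LYP-D3(BJ)/def2-SVP in the gas phase. Every other level here is a single point on those structures. How high is the barrier at the geometry's own level, and what does each change of level do to that number? Unless the sentence names something else, read every energy as electronic energy at B3LYP-D3(BJ)/def2-SVP in the gas phase and every barrier as measured from the separated molecules.

The shifts come before the barriers. The opening comparison keeps the basis set of the optimisation. With B3LYP-D3(BJ)/def2-SVP as the reference, B3LYP/def2-SVP//B3LYP-D3(BJ)/def2-SVP gives a barrier, counted from the separated molecules, that is 8.0 kcal/mol higher, in electronic energy in the gas phase. A change of basis set comes next: with B3LYP-D3(BJ)/def2-SVP as the reference, B3LYP-D3(BJ)/def2-TZVP//B3LYP-D3(BJ)/def2-SVP gives a barrier, counted from the separated molecules, that is 2.7 kcal/mol higher, in electronic energy in the gas phase. A change of functional is then taken one basis set after another. With B3LYP-D3(BJ)/def2-SVP as the reference, ωB97X-D/def2-SVP//B3LYP-D3(BJ)/def2-SVP gives a barrier, counted from the separated molecules, that is 4.5 kcal/mol higher, in electronic energy in the gas phase. On the next basis set, with B3LYP-D3(BJ)/def2-SVP as the reference, ωB97X-D/def2-TZVP//B3LYP-D3(BJ)/def2-SVP gives a barrier, counted from the separated molecules, that is 7.0 kcal/mol higher, in electronic energy in the gas phase. For the last level of the series, with B3LYP-D3(BJ)/def2-SVP as the reference, ωB97X-D/6-311+G(d,p)//B3LYP-D3(BJ)/def2-SVP gives a barrier, counted from the separated molecules, that is 6.2 kcal/mol higher, in electronic energy in the gas phase.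

Now the barriers themselves, in the same order. The optimisation level yields a barrier of 12.0 kcal/mol at B3LYP-D3(BJ)/def2-SVP in the gas phase, in electronic energy, above the separated molecules. The opening single point yields a barrier of 20.0 kcal/mol at B3LYP/def2-SVP//B3LYP-D3(BJ)/def2-SVP in the gas phase, in electronic energy, above the separated molecules. Next comes a barrier of 14.7 kcal/mol at B3LYP-D3(BJ)/def2-TZVP//B3LYP-D3(BJ)/def2-SVP in the gas phase, in electronic energy, above the separated molecules. The calculation then arrives at a barrier of 16.5 kcal/mol at ωB97X-D/def2-SVP//B3LYP-D3(BJ)/def2-SVP in the gas phase, in electronic energy, above the separated molecules. After that stands a barrier of 19.0 kcal/mol at ωB97X-D/def2-TZVP//B3LYP-D3(BJ)/def2-SVP in the gas phase, in electronic energy, above the separated molecules. The series closes with a barrier of 18.2 kcal/mol at ωB97X-D/6-311+G(d,p)//B3LYP-D3(BJ)/def2-SVP in the gas phase, in electronic energy, above the separated molecules.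

What does the whole step come to, from the reactants to the ring? The optimisation level yields a reaction energy of -68.8 kcal/mol at B3LYP-D3(BJ)/def2-SVP in the gas phase, in electronic energy, between the separate, relaxed molecules of the two sides. The opening single point yields a reaction energy of -62.9 kcal/mol at B3LYP/def2-SVP//B3LYP-D3(BJ)/def2-SVP in the gas phase, in electronic energy, between the separate, relaxed molecules of the two sides. Next comes a reaction energy of -62.3 kcal/mol at B3LYP-D3(BJ)/def2-TZVP//B3LYP-D3(BJ)/def2-SVP in the gas phase, in electronic energy, between the separate, relaxed molecules of the two sides. The calculation then arrives at a reaction energy of -75.8 kcal/mol at ωB97X-D/def2-SVP//B3LYP-D3(BJ)/def2-SVP in the gas phase, in electronic energy, between the separate, relaxed molecules of the two sides. After that stands a reaction energy of -69.4 kcal/mol at ωB97X-D/def2-TZVP//B3LYP-D3(BJ)/def2-SVP in the gas phase, in electronic energy, between the separate, relaxed molecules of the two sides. The series closes with a reaction energy of -69.9 kcal/mol at ωB97X-D/6-311+G(d,p)//B3LYP-D3(BJ)/def2-SVP in the gas phase, in electronic energy, between the separate, relaxed molecules of the two sides.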